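The reactant `C[O:1][C@H:9]1N[CH2:2][C@:7]1(C)O` is a four-membered ring made of one nitrogen and three carbons; one ring carbon beside nitrogen bears a methoxy group, and its neighbour bears a methyl and a hydroxyl group. The product `C[O:1][C@@:7](C)(O)[C@H:9]1N[CH2:2]1` holds a three-membered ring with nitrogen, and the methoxy group stands on the carbon outside it. C9-C2 and C7-O1 form; C7-C2 and C9-O1 break.

Atom by atom, the IAO charge, at B3LYP-D3(BJ)/def2-SVP, in e at the reactant end of the path, then at the transition state, then at the product end: C2 -0.16, -0.26, -0.17; C7 0.23, 0.34, 0.40; O1 -0.40, -0.62, -0.40; C9 0.17, 0.11, -0.06. O1 is the oxygen of the methoxy group, bonded to its methyl carbon throughout and exchanging one ring carbon for the neighbouring one; of the three places it is at the transition state that O1 is most negative: by 0.22 e against the reactant end of the path, by 0.22 e against the product end. C7 is the quaternary carbon that bears the methyl and the hydroxyl group and that leaves the ring in this step; among the labelled atoms C7 has become more positive by 0.11 e on the way to the transition state, more than any other. Summed without regard to sign, the charge on the labelled atoms is larger at the transition state than at either end of the path.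

Again reactant end, transition state, product end of the path: the Wiberg orders (IAO basis, at B3LYP-D3(BJ)/def2-SVP) of the bonds that change: C9-C2 0.01, 0.44, 0.99; C7-O1 0.03, 0.13, 0.93; C7-C2 0.96, 0.23, 0.01; C9-O1 0.95, 0.30, 0.03. C7-C2 joins the quaternary carbon to the methylene group next to nitrogen, and C7-O1 joins the same carbon to the migrating methoxy oxygen; at the transition state C7-C2, which breaks, has gone through 77% of its change in bond order, the most among the bonds that form or break, and C7-O1, which forms, through 11%, the least. Added up over the changing bonds that end at one atom, the Wiberg orders at the reactant end of the path, at the transition state and at the product end come to: O1 (C7-O1 and C9-O1): 0.98, 0.43, 0.96, lowest at the transition state; C7 (C7-O1 and C7-C2): 0.99, 0.36, 0.94, lowest at the transition state. Of every 100 labelled atoms, in the steps computed for this set as this one was, that have two or more changing bonds and are more negative at the transition state than at either end of the path, the sum of these bonds' orders is lowest at the transition state, by 0.10 or more against both ends, in 95, neither lowest nor highest by that much in 5, and highest in 0; O1 is one of the 95 with the lowest sum at the transition state. For this exchange of the methoxy group and the methylene group between C9 and C7, through a ring of four reacting atoms, the calculation gives a barrier of 90.2 kcal/mol in electronic energy above the minimum at the reactant end of the path at ωB97M-V/def2-TZVP//B3LYP-D3(BJ)/def2-SVP in the gas phase.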